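Start from the drawing: `COC(=O)C[N:2]=[N+:7]=[N-:1].C/[CH:8]=[CH:6]/C=O>>COC(=O)C[N:2]1[N:7]=[N:1][C@H:6](C=O)[C@H:8]1C`. N2 is the azide nitrogen that carries the methylene of the methyl ester, N7 is the central nitrogen and N1 is the terminal one. On the other molecule, C6 carries the aldehyde group and C8 carries the methyl group. N2-C8 forms and N1-C6 forms. N2-N7 drops to a single bond, and C8-C6 drops to a single bond. The product ring has five atoms: N2, N7, N1, C6 and C8.

The step drawn here, read from left to right, is a 1,3-dipolar cycloaddition of an azide to an alkene.

In the transition state the reacting atoms form a ring of five atoms, and the path is s-cis: the oxygen of the carbonyl group on C6 stands on the same side of its bond to C6 as the double bond C8-C6.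

From the structures alone, the forecaster reasoned that conjugation with the aldehyde would leave the alkene electron-poor. It thought that the s-cis carbonyl would stabilise negative character developing on C6. The cost of that conformer should offset part of this gain. The forecaster judged that the methyl group on C8 and the ester-bearing methylene on N2 would cost energy too. The barrier was thought to be lower than for an unactivated alkene. For the overall energy, the forecaster reasoned that two sigma bonds would replace two pi bonds. It expected the step to release energy, and it expected the lost conjugation of the aldehyde and the lost delocalisation of the azide to cut into that.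

Now the height of the climb. Unless something else is named, barriers are counted from the separated molecules and given in electronic energy, in the gas phase, at ωB97M-V/def2-TZVP//B3LYP-D3(BJ)/def2-SVP. The saddle point comes out with a 15.2 kcal/mol barrier at ωB97M-V/def2-TZVP//B3LYP-D3(BJ)/def2-SVP in the gas phase, in electronic energy, above the separated molecules. On that height: the blind forecast of 17.0 kcal/mol for the barrier in electronic energy above the separated molecules at ωB97M-V/def2-TZVP//B3LYP-D3(BJ)/def2-SVP in the gas phase lies 1.8 kcal/mol over the calculated value and counts as a hit.

The two partners also form a complex, and that minimum is a starting point of its own. Measured from it, the same saddle point has a 19.1 kcal/mol barrier at ωB97M-V/def2-TZVP//B3LYP-D3(BJ)/def2-SVP in the gas phase, in electronic energy, above the complex of the two partners. Counted from the complex of the two partners the barrier in electronic energy at B3LYP-D3(BJ)/def2-SVP in the gas phase is 8.1 kcal/mol higher than counted from the separated molecules. One caution: in a basis of this size each partner borrows the other's basis functions once the two are close, which lowers the complex and the transition state by a few kcal/mol against the separated molecules (basis-set superposition).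

Next, keep the geometries and change the method. The barrier in electronic energy above the separated molecules in the gas phase, always with the saddle point and the minima on both sides as optimised at B3LYP-D3(BJ)/def2-SVP, comes to 7.8 kcal/mol at B3LYP-D3(BJ)/def2-SVP, 17.0 kcal/mol at B3LYP/6-31G(d), 14.1 kcal/mol at B3LYP-D3(BJ)/def2-TZVP, 14.7 kcal/mol at ωB97X-D/6-311+G(d,p) and 15.2 kcal/mol at ωB97M-V/def2-TZVP. Taking the shifts one at a time, set against B3LYP-D3(BJ)/def2-SVP, B3LYP/6-31G(d)//B3LYP-D3(BJ)/def2-SVP raises the barrier, counted from the separated molecules, by 9.2 kcal/mol; both barriers are in electronic energy in the gas phase. For the second comparison, set against B3LYP-D3(BJ)/def2-SVP, B3LYP-D3(BJ)/def2-TZVP//B3LYP-D3(BJ)/def2-SVP raises the barrier, counted from the separated molecules, by 6.3 kcal/mol; both barriers are in electronic energy in the gas phase. And for the third, set against B3LYP-D3(BJ)/def2-SVP, ωB97X-D/6-311+G(d,p)//B3LYP-D3(BJ)/def2-SVP raises the barrier, counted from the separated molecules, by 6.9 kcal/mol; both barriers are in electronic energy in the gas phase.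

Where does the step lead? The separated molecules and the separate product differ by a -28.6 kcal/mol reaction energy at ωB97M-V/def2-TZVP//B3LYP-D3(BJ)/def2-SVP in the gas phase, in electronic energy, between the separate, relaxed molecules of the two sides. The blind forecast of -25.0 kcal/mol for the reaction energy in electronic energy between the separate, relaxed molecules of the two sides at ωB97M-V/def2-TZVP//B3LYP-D3(BJ)/def2-SVP in the gas phase lies 3.6 kcal/mol over the calculated value. The path itself has a -24.7 kcal/mol reaction energy at ωB97M-V/def2-TZVP//B3LYP-D3(BJ)/def2-SVP in the gas phase, in electronic energy, between the minima at the two ends of the path. The geometry's own method has a -18.2 kcal/mol reaction energy at B3LYP-D3(BJ)/def2-SVP in the gas phase, in electronic energy, between the minima at the two ends of the path.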